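Question: for the fragmentation `C=[CH:7][C:2](=O)[C:4](=C)[CH:5]=O>>C=[C:4]=[C:2]=O.C=[CH:7][CH:5]=O`, say where the transition state lies on the path, in what sequence the bonds change, and how high the barrier is.

Start with the reactant `C=[CH:7][C:2](=O)[C:4](=C)[CH:5]=O` as drawn. C2 is a ketone carbon. It carries the vinyl group, whose inner carbon is C7, and on its other side it is bonded to C4. C4 bears a terminal methylene group and the formyl group, whose carbon is C5. The products are `C=[C:4]=[C:2]=O`, which keeps C4 and C2, and `C=[CH:7][CH:5]=O`, in which C7 and C5 are joined. Three bonds are therefore at stake as drawn: C5-C7 forms, C2-C7 breaks, C4-C5 breaks. The reacting atoms C2, C4, C5 and C7 make up a ring of four atoms at the transition state.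

What would one expect from the structures alone? The forecaster reasoned that an exchange of bonds across so small a ring should be costly. It thought that the ketone oxygen and the formyl group would ease the process somewhat, and it expected the barrier to stay high all the same because two carbon-carbon bonds would have to be largely broken. For the sequence, the forecaster pictured the formyl carbon swinging toward C7 while its bond to C4 stretches. It reasoned that C2-C7 would give way only once the new bond is substantially made, so that C4-C5 would change before C2-C7. The forecaster expected a transition state lying midway, with the forming bond partly made and both breaking bonds stretched. Because the two cleavages were thought to be staggered, the forecaster concluded that the path would run in two stages through its one saddle point.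

Now the path itself, from the reactant end. Two conventions come before the numbers: unless something else is named, an energy here is an electronic energy at B3LYP-D3(BJ)/def2-SVP in the gas phase, and a barrier is counted from the minimum at the reactant end of the path, and bond orders are Wiberg bond orders in the IAO basis.

The place to look on the way up is the vinyl carbon C7 and its two partners, C2 and C5, with C4-C5 as the bond to hold against them: at 26% of the stretch of the path in which the bonds change the electronic energy at B3LYP-D3(BJ)/def2-SVP in the gas phase is 49.9 kcal/mol above the minimum at the reactant end of the path, with C5-C7 at 2.04 Å (bond order 0.21), C2-C7 at 1.75 Å (0.78), C4-C5 at 1.52 Å (0.94).

Where does the saddle point come? The transition state comes at 47% of the stretch of the path in which the bonds change. On its position, the blind forecast that the transition state would be central holds: judged by how far the bond changes have come, the transition state is central.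

The top of the path stands as a barrier of 77.9 kcal/mol in electronic energy above the minimum at the reactant end of the path at B3LYP-D3(BJ)/def2-SVP in the gas phase. A single-point energy on the same geometry yields a barrier of 80.4 kcal/mol in electronic energy above the minimum at the reactant end of the path at ωB97M-V/def2-TZVP//B3LYP-D3(BJ)/def2-SVP in the gas phase. Concerning the height, the blind forecast of 55.0 kcal/mol for the barrier in electronic energy above the minimum at the reactant end of the path at B3LYP-D3(BJ)/def2-SVP in the gas phase came out 22.9 kcal/mol too low.

Next, how are the three bond changes arranged? For the two bonds at C7, the calculation finds that along the path C2-C7 and C5-C7 change together. For the formyl carbon's old and new bonds, along the path C5-C7 changes before C4-C5. Turning to the two cleavages: the blind forecast that C4-C5 would change before C2-C7 along the path does not hold: along the path C2-C7 changes before C4-C5. The forecast that the path would run in two stages does not hold: along the path the bonds change in one stage.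

What remains is to look at the product end, where the acrolein fragment and the ketene fragment keep only a weak contact through C4-C5: at 99% of the stretch of the path in which the bonds change the electronic energy at B3LYP-D3(BJ)/def2-SVP in the gas phase is 43.8 kcal/mol above the minimum at the reactant end of the path, with C5-C7 at 1.49 Å (bond order 1.03), C2-C7 at 2.95 Å (0.00), C4-C5 at 2.32 Å (0.13).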